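I take the drawing as it stands: `CC[CH:4]=[N+:7]=[N-:9].CO[C:3]#[CH:6]>>CC[C@@H:4]1[N:7]=[N:9][CH:6]=[C:3]1OC`. The forecaster thought at once of the methoxy group on the triple bond.

As drawn, from left to right, this step is a 1,3-dipolar cycloaddition of a diazo compound to an alkyne. Partner A is `CC[CH:4]=[N+:7]=[N-:9]`, which bears C4, N7 and N9, and partner B is `[CH:6]#[C:3]OC`, which bears C3 and C6.

I read the atoms off the labels. C4 carries the ethyl group and a hydrogen, and it ends the diazo unit. N7 stands in the middle of that unit. N9 is its outer end. C3 carries the methoxy group. C6 carries the hydrogen of the alkyne. Two bonds form: C4-C3 and N9-C6. A ring of five atoms closes, made of C4, N7, N9, C6 and C3. C4-N7 drops to a single bond. The drawn product keeps a double bond between N7 and N9 and another between C6 and C3. I commit to that reading and go on.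

The forecaster reasoned that the methoxy group would polarize the triple bond strongly. It reasoned that C3 would be the site of nucleophilic attack and that C6 would be the electron-rich end. The forecaster judged C4 to be the nucleophilic end of the dipole. It judged N9 to be the electrophilic end. The forecaster concluded that the pairing as drawn would be the electronically matched one.

Then the height of the barrier. The forecaster thought diazo compounds would be reactive dipoles. It reasoned that a donor group on the alkyne would make the reaction somewhat slower than an electron-poor alkyne would. The forecaster inferred a figure for the barrier from that.

Then the distances. The forecaster reasoned that polarization would make the C4-C3 contact the leading interaction. It expected a shorter distance there and a longer one at N9-C6.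

Then the place of the saddle point on the path. The forecaster reasoned that two new bonds would form at the expense of a pi bond of the alkyne and the weak pi system of the dipole. It concluded that the step should be exothermic and that the transition state should lie early. Both forming bonds should still be long there.

That is the forecast. I turn to the calculation now.

Where do the frontier orbitals sit? Partner A has the HOMO of partner A at -5.7 eV at B3LYP-D3(BJ)/def2-SVP and the LUMO of partner A at -1.2 eV at B3LYP-D3(BJ)/def2-SVP. Partner B has the HOMO of partner B at -6.6 eV at B3LYP-D3(BJ)/def2-SVP and the LUMO of partner B at 1.3 eV at B3LYP-D3(BJ)/def2-SVP. The gap from the HOMO of partner B to the LUMO of partner A at B3LYP-D3(BJ)/def2-SVP, 5.4 eV, is smaller than the gap from the HOMO of partner A to the LUMO of partner B at B3LYP-D3(BJ)/def2-SVP, 7.1 eV.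

Next I look for the saddle point. It carries a single imaginary frequency of 424i cm-1, and the path runs in one stage.

Now the height of the climb. One convention goes down before any energy: here the level is ωB97M-V/def2-TZVP//B3LYP-D3(BJ)/def2-SVP in the gas phase, energies are told in enthalpy and a barrier is measured from the complex of the two partners, save where something else is named. With the saddle point and the minima on both sides kept as optimised at B3LYP-D3(BJ)/def2-SVP, the barrier in enthalpy above the complex of the two partners in the gas phase comes to 12.1 kcal/mol at B3LYP-D3(BJ)/def2-SVP, 12.9 kcal/mol at M06-2X/6-31G(d), 11.1 kcal/mol at PBE0-D3(BJ)/def2-SVP, 14.4 kcal/mol at ωB97X-D/def2-SVP and 13.8 kcal/mol at ωB97M-V/def2-TZVP. The blind forecast of 15.0 kcal/mol for the barrier in enthalpy above the complex of the two partners at ωB97M-V/def2-TZVP//B3LYP-D3(BJ)/def2-SVP in the gas phase was 1.2 kcal/mol too high, which counts as a hit.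

Beyond the saddle point lies a reaction energy that comes to -63.4 kcal/mol between the minima at the two ends of the path, in enthalpy at ωB97M-V/def2-TZVP//B3LYP-D3(BJ)/def2-SVP in the gas phase.

I go back to the saddle point and take the new bonds one at a time. The optimised structure has a C4-C3 distance of 2.20 Å at the transition state. The forecast of 2.22 Å for C4-C3 was 0.02 Å too long, which counts as a hit. The other new bond appears as an N9-C6 distance of 2.48 Å. The forecast of 2.55 Å for N9-C6 was 0.07 Å too long, which counts as a hit. In the finished ring I read a C4-C3 distance of 1.50 Å at the product end of the path and an N9-C6 distance of 1.42 Å.

Distances give me one measure, and I want a second. One more convention: the charges are IAO charges and the bond orders are of Wiberg's kind, in the IAO basis, at B3LYP-D3(BJ)/def2-SVP. The saddle point has C4-C3 with a bond order of 0.28 at the transition state and N9-C6 with a bond order of 0.21. Inside the two partners I find C4-N7 with a bond order of 1.30, C3-C6 with a bond order of 2.50 and N7-N9 with a bond order of 2.32.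

How far have the new bonds come? C4-C3 stands at 28% of its change in bond order, and N9-C6 stands at 18% of its change in bond order. On average the two forming bonds stand at 23% of their change in bond order. The blind forecast that the transition state would be early holds: the saddle point is early.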